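`CC[c:4]1o[cH:3][cH:1][cH:6]1.C[N:9]=[O:7]>>CC[C@:4]12O[C@H:3]([CH:1]=[CH:6]1)[O:7][N:9]2C`

`Br[c:4]1o[cH:3][cH:1][cH:6]1.C[N:9]=[O:7]>>C[N:9]1[C@:4]2(Br)O[C@@H:3]([CH:1]=[CH:6]2)[O:7]1`

Read from left to right, both reactions drawn here are of one class: each is a hetero-Diels-Alder reaction of a diene with a heterodienophile.

The ethyl member and the bromo member differ at one position: C4 carries an ethyl group in the ethyl member and a bromine atom in the bromo member. Each diene is a furan, a five-membered ring of one oxygen and four carbons, with the ring oxygen bonded to C4 and C3 and with C6 and C1 as the two inner carbons; C3, C1 and C6 each carry a hydrogen. The partner in both is nitrosomethane, with N9 doubly bonded to O7 and a methyl group on N9. In both reactions, C4-N9 forms and C3-O7 forms, and no bond breaks as drawn. C4-C6 drops to a single bond, C1-C3 drops to a single bond, N9-O7 drops to a single bond, and C6-C1 rises to a double bond. The changed group stands on a reacting atom, one end of the new C4-N9 bond. Each product is a bridged bicycle with C4 and C3 as bridgeheads, joined by the ring oxygen, by the C6-C1 double bond and by the N9-O7 single bond; the ethyl group or the bromine atom stays on C4.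

Both media are asked on one set of geometries, optimised in the gas phase; at 1.0 kcal/mol or less a gap counts as too close to call; a barrier means, for both members, the height above the separated molecules; the numbers compared are electronic energies at B3LYP-D3(BJ)/def2-SVP. The members are compared by their exo transition states, and the endo ones are left out. For the ethyl member the barrier in the gas phase is 16.6 kcal/mol, for the bromo member it is 17.0 kcal/mol: the two lie 0.4 kcal/mol apart, too close to call. In a conductor-like polarizable continuum model of acetonitrile, the ethyl member has a barrier of 15.8 kcal/mol and the bromo member one of 17.0 kcal/mol: the two lie 1.2 kcal/mol apart, and the ethyl member has the lower barrier. With the change of medium the ethyl member's barrier moves by -0.8 kcal/mol and the bromo member's by 0.0 kcal/mol; the gap, the bromo member's barrier less the ethyl member's, goes from +0.4 kcal/mol to +1.2 kcal/mol: a move of 0.8 kcal/mol. Over 501 counted pairs, made of 513 reactions of this class, a gap moves by 0.6 kcal/mol in the median where a barrier moves by 0.9 kcal/mol (sizes alone), and by 1.3 kcal/mol or less in eight pairs of ten; the order that is called in the gas phase, in 350 pairs, stands in the conductor-like model of acetonitrile in 322, is turned round in none and is too close to call in 28; this pair is one of those counted. Should a further pair of this class come up, the gap in the conductor-like model of acetonitrile is usually found within 1.3 kcal/mol of the gap in the gas phase; a single barrier moves further, though by less than twice as much: 0.9 kcal/mol in the median against 0.6 kcal/mol; none of these numbers says how accurate the continuum model is. This pair's own move of the gap, 0.8 kcal/mol, lies within the 1.3 kcal/mol of eight in ten; and an order that cannot be called in the gas phase is called in the conductor-like model of acetonitrile: the lower barrier is the ethyl member's.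

How often such an estimate holds was counted on some computed cases of the class; for further cases it may hold less often.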